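At the reactant end of the path stand the two partners, `C[CH3:3]` and `O=[C:8]=[N:6]O`. The reaction as drawn is `C[CH3:3].O=[C:8]=[N:6]O>>C[CH2:3][C:8](=O)[NH:6]O`. In `C[CH3:3]`, C3 is a saturated carbon that carries a methyl group and hydrogens, among them H3. In `O=[C:8]=[N:6]O`, C8 stands between an oxygen and N6, with a double bond to each, and N6 carries a hydroxyl group. Reading across the arrow, C3 is joined to C8 and the former H3 sits on N6, which means that the two fragments of the alkane add across the two ends of one multiple bond. The bonds C3-C8 and H3-N6 are new, C3-H3 breaks, and N6-C8 drops to a single bond. The methyl group stays on C3, the hydroxyl group stays on N6, and C8 keeps its oxygen. Two bonds form and one breaks, and at the transition state the atoms C3, H3, N6 and C8 form a ring of four atoms.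

Several questions stand open. Where on the path does the transition state lie, and how high is it? How many stages does the path have? Do the bonds change together or one after the other?

The level is B3LYP-D3(BJ)/def2-SVP in the gas phase and the energies are given in electronic energy, unless something else is named; a barrier is counted from the complex of the two partners. Charges are IAO charges and bond orders are Wiberg bond orders in the IAO basis.

Three contacts carry the reaction, each read as a length and a bond order: C3-C8, H3-N6 and C3-H3. In the calculation, 5% into the stretch of the path in which the bonds change, the electronic energy at B3LYP-D3(BJ)/def2-SVP in the gas phase stands at 21.8 kcal/mol above the complex of the two partners; C3-C8 is 2.47 Å long (bond order 0.03), H3-N6 is 1.77 Å long (0.04), C3-H3 is 1.08 Å long (0.87).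

Where, then, is the transition state? The transition state lies at 59% of the stretch of the path in which the bonds change. The ring of four atoms is the thing to look at there. On the computed path, 59% into the stretch of the path in which the bonds change, the electronic energy at B3LYP-D3(BJ)/def2-SVP in the gas phase stands at 54.4 kcal/mol above the complex of the two partners; C3-C8 is 1.97 Å long (bond order 0.42), H3-N6 is 1.34 Å long (0.37), C3-H3 is 1.35 Å long (0.38). The climb comes out as a barrier in electronic energy above the complex of the two partners at B3LYP-D3(BJ)/def2-SVP in the gas phase that comes to 54.4 kcal/mol. Beside it stands a barrier in electronic energy above the complex of the two partners at ωB97M-V/def2-TZVP//B3LYP-D3(BJ)/def2-SVP in the gas phase that comes to 55.1 kcal/mol. How far have the bond changes come at this saddle point? Judged by how far the bond changes have come, the transition state is central.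

What of the number of stages? The path has a single stage. And how do the three bonds run against each other? C3-C8 reaches half of its change at 62% of the stretch of the path in which the bonds change; H3-N6 reaches half of its change at 61% of that stretch; C3-H3 reaches half of its change at 55% of that stretch. For the two new bonds at the saddle point, C3-C8 and H3-N6 are about equally far along at the transition state.

The same three contacts are worth one more look on the far side of the transition state, where the ring of atoms is opened at C3-H3. 97% into the stretch of the path in which the bonds change, the electronic energy at B3LYP-D3(BJ)/def2-SVP in the gas phase stands at 4.2 kcal/mol below the complex of the two partners; C3-C8 is 1.78 Å long (bond order 0.82), H3-N6 is 1.01 Å long (0.88), C3-H3 is 2.25 Å long (0.00). The point at 97% of that stretch is not the path's end: its energy stands 22.7 kcal/mol above the minimum at the product end of the path. The calculation gives a reaction energy in electronic energy between the minima at the two ends of the path at B3LYP-D3(BJ)/def2-SVP in the gas phase that comes to -26.9 kcal/mol.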